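The reactant side is a single molecule, a four-membered cyclic amide: one ring carbon carries a methyl group and a hydrogen, its ring neighbour carries a methyl group and an amino group, and the ring is completed by the carbonyl carbon and the ring nitrogen. The whole change is `C[CH:4]1[NH:7][C:8](=O)[C:2]1(C)N>>C/[CH:4]=[C:2](\C)N.O=[C:8]=[NH:7]`. Two ring bonds break, C2-C8 and C4-N7, and an enamine and isocyanic acid leave. In the calculation, at the product end of the path the product molecules lie side by side in one complex.

Atom by atom, the IAO charge, at B3LYP-D3(BJ)/def2-SVP, in e at the reactant end of the path, then at the transition state, then at the product end: C2 0.09, 0.07, 0.12; C4 0.01, 0.08, -0.22; N7 -0.36, -0.59, -0.47; C8 0.40, 0.43, 0.52. N7 is the ring nitrogen, with one hydrogen, placed between the methyl-bearing carbon C4 and the carbonyl carbon C8; at the transition state N7 is more negative than at the reactant end of the path, by 0.23 e, and than at the product end, by 0.12 e.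

Again reactant end, transition state, product end of the path: the Wiberg orders (IAO basis, at B3LYP-D3(BJ)/def2-SVP) of the bonds that change: C2-C8 0.87, 0.53, 0.00; C4-N7 0.97, 0.21, 0.00; C2-C4 0.93, 1.24, 1.77; N7-C8 1.19, 1.56, 2.00. C4-N7 joins the ring nitrogen to the carbon that bears a hydrogen, and C2-C8 joins the carbonyl carbon to the carbon that bears the amino group; at the transition state C4-N7, which breaks, has gone through 78% of its change in bond order, the most among the bonds that form or break, and C2-C8, which breaks, through 39%, the least. The synchronicity at the transition state is 0.67: it is counted only over the bonds that form or break (C2-C8 and C4-N7), not over those that only change their order, and 1 would mean that all of them have gone through the same share of their change in bond order. In the mode that belongs to the single imaginary frequency of 596i cm-1 at the transition state, C2-C8 has the largest share of the stretching of the two breaking bonds: 67%. The Wiberg orders of an atom's own changing bonds, summed at the reactant end of the path, then at the transition state, then at the product end: N7 (C4-N7 and N7-C8): 2.16, 1.77, 2.00, with its lowest value at the transition state. Lowest at the transition state, by 0.10 or more against both ends, in 95, neither lowest nor highest by that much in 5, highest in 0: that is how the sum of the orders of an atom's changing bonds stands in every 100 labelled atoms, in the steps computed for this set as this one was, that have two or more such bonds and are more negative at the transition state than at either end of the path; N7 is among the 95 with the lowest sum at the transition state.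

At the saddle point the reacting atoms form a ring of four atoms, the amide ring itself. For opening that ring into the enamine and isocyanic acid the calculation gives a barrier of 52.6 kcal/mol in electronic energy above the minimum at the reactant end of the path at ωB97M-V/def2-TZVP//B3LYP-D3(BJ)/def2-SVP in the gas phase.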